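One reactant, `C/[N:9]=[N+:2](\C)[N-:6]c1ccc(Br)cc1`, is a chain of three nitrogens. The central atom, N2, carries a methyl group and the formal positive charge. N9, at one end, carries a second methyl group and is double-bonded to N2. N6, at the other end, carries the formal negative charge and the bromophenyl ring. The other reactant, `Br[C:8]#[CH:5]`, is an alkyne with two different ends: C8 bears the bromine and C5 bears the hydrogen. Each end of the nitrogen chain can meet either end of the triple bond, and this choice makes the fork. In both directions N9 and N6 each take up one carbon, two new nitrogen-carbon bonds appear, and a ring of five atoms closes from the three nitrogens and the two alkyne carbons. N9-N2 drops to a single bond and C5-C8 drops to a double bond on either route.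

Path 1 is the reaction `C/[N:9]=[N+:2](\C)[N-:6]c1ccc(Br)cc1.Br[C:8]#[CH:5]>>C[N:9]1[N:2](C)[N:6](c2ccc(Br)cc2)[C:8](Br)=[CH:5]1`. Here N9-C5 and N6-C8 form, and in the product `C[N:9]1[CH:5]=[C:8](Br)[N:6](c2ccc(Br)cc2)[N:2]1C` the aryl-bearing N6 is bonded to the bromine-bearing C8, while the methyl-bearing N9 is bonded to the hydrogen-bearing C5. Path 2 is the reaction `C/[N:9]=[N+:2](\C)[N-:6]c1ccc(Br)cc1.Br[C:8]#[CH:5]>>C[N:9]1[N:2](C)[N:6](c2ccc(Br)cc2)[CH:5]=[C:8]1Br`. Here N9-C8 and N6-C5 form, and in the product `C[N:9]1[C:8](Br)=[CH:5][N:6](c2ccc(Br)cc2)[N:2]1C` the aryl-bearing N6 is bonded to the hydrogen-bearing C5, while the methyl-bearing N9 is bonded to the bromine-bearing C8.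

From the structures alone, the question is which pairing of ends should suit the two reactants. The forecaster reasoned that N6 would be the more nucleophilic end of the dipole because it holds the formal negative charge. It reasoned that N9 would behave as the imine-like end and would be less nucleophilic. The forecaster argued that bromine would act as a pi donor on the alkyne and, mistakenly, that this would leave the largest unoccupied-orbital coefficient at the remote carbon; pi donation instead gives that carbon the larger occupied-orbital coefficient. On the forecaster's premise, C5 should be the better electrophilic site, and N6 should pair with it. The forecaster reasoned that aryl next to hydrogen and methyl next to bromine would also spread the substituents around the forming ring. The forecaster expected that path 2 would have the lower barrier.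

For the energies from here on, the level is ωB97M-V/def2-TZVP//B3LYP-D3(BJ)/def2-SVP in the gas phase and the energies are given in electronic energy, unless something else is named; a barrier is counted from the separated molecules. The blind forecast that path 2 would have the lower barrier does not hold: the barrier in electronic energy above the separated molecules at ωB97M-V/def2-TZVP//B3LYP-D3(BJ)/def2-SVP in the gas phase on path 2, 15.1 kcal/mol, and that on path 1, 15.2 kcal/mol, are about the same. Set side by side, the barrier in electronic energy above the separated molecules at ωB97M-V/def2-TZVP//B3LYP-D3(BJ)/def2-SVP in the gas phase of path 1 and that of path 2 lie 0.1 kcal/mol apart, which counts as about the same. Path 2 and path 1 lie too close to name a winner.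

The two saddle points come next. At the transition state of each path the reacting atoms form a ring of five atoms: N9, N2, N6, C5 and C8. For the comparison of the bonds and atoms there, by bond order is meant the Wiberg bond order in the IAO basis, by charge the IAO charge, at B3LYP-D3(BJ)/def2-SVP. The transition state is early in both paths. Placed against each other, the two paths are about the same in the mean share of their change in bond order that the two forming bonds have made, the charge on N9 and the charge on N6, all at the transition state. One measure does set the saddle points apart: the synchronicity at the transition state of path 2, 0.95, is larger than that at the transition state of path 1, 0.81. Within path 2, N9-C8 and N6-C5 are about equally far along at the transition state of path 2.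

The two alkyne carbons can be read in turn. Path 1 has C5 with a charge of -0.20 e at the transition state of path 1 and C8 with a charge of -0.21 e. Path 2 has C5 with a charge of -0.22 e at the transition state of path 2 and C8 with a charge of -0.17 e.

Beyond the saddle points lie the two ring products. The reaction energy in electronic energy between the separate, relaxed molecules of the two sides at ωB97M-V/def2-TZVP//B3LYP-D3(BJ)/def2-SVP in the gas phase on path 2, -61.9 kcal/mol, is lower than that on path 1, -60.4 kcal/mol. A further pair of barriers comes from the geometries themselves: the barrier in electronic energy above the separated molecules at B3LYP-D3(BJ)/def2-SVP in the gas phase on path 2, 11.3 kcal/mol, and that on path 1, 11.1 kcal/mol, are about the same.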